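The step as drawn: `n1(C(=O)N([c:8]2[cH:5][cH:4]c(cc2Cl)Cl)C(C)C)oc(c(SCC)c1=O)C.[CH3:9]>>C1(Cl)C=C(Cl)[C:8](N(C(C)C)C(=O)n2c(c(c(C)o2)SCC)=O)[C@@H:5]([CH3:9])[CH:4]=1`

The forecaster thought that C5 would change from planar to tetrahedral as the methyl radical arrived. The forecaster reasoned that the spin would then be shared over C8, C4 and the carbon para to C5, but mistook that para carbon for a chlorine-bearing one; it carries hydrogen, and both chlorines are meta to C5.

The step is an addition of a small carbon radical to a carbon of a six-membered aromatic ring.

One bond forms, C5-C9, and it joins the methyl carbon C9 to a ring carbon that carries hydrogen. C8 carries the nitrogen, and C4 carries hydrogen.

How high should the barrier be? The forecaster reasoned from a plain benzene ring as the reference. The forecaster judged the methyl radical nearly neutral in polarity, so polar effects should be small. The forecaster assumed that the hydrogen on C5 would offer the radical hardly any direct hindrance. The nitrogen on C8 should help to stabilize spin at C8, and the forecaster, having mistakenly placed a chlorine at the hydrogen-bearing carbon para to C5, expected that chlorine to do the same there. The electron-poor ring might also attract the slightly nucleophilic radical. Attraction between the radical and so large a substrate should further favour the transition state, and the forecaster concluded that the barrier should lie below the benzene reference.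

What should the forecast bond look like? The forecaster inferred that the easier addition should keep the transition state early, with C5-C9 long.

What stands behind the numbers?

Both geometries and energies were taken from a neural network potential named OrbMol v2.

The zero is the separate molecules, with gas-phase electronic energy.

How high is the climb? The methyl radical meets a barrier that comes to 9.2 kcal/mol. The barrier rests on one initial conformer.

The blind forecast of 7.0 kcal/mol for the barrier was 2.2 kcal/mol too low.

And the energy of the whole step? It comes with a -14.6 kcal/mol reaction energy between the separate, relaxed molecules of both sides.

What happens to the ring bonds at C5? The computed structures give C8-C5 measuring 1.39 Å at the path's start and C5-C4 measuring 1.39 Å in the path's first minimum. Next stand C8-C5 measuring 1.42 Å at the saddle and C5-C4 measuring 1.42 Å at the saddle point. Then come C8-C5 measuring 1.51 Å at the path's end and C5-C4 measuring 1.50 Å in the path's last minimum.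

How long is the new bond? For this bond the calculation finds C5-C9 at 1.55 Å in the path's last minimum and C5-C9 measuring 2.18 Å at the saddle point.

The guess of 2.28 Å for C5-C9 was 0.10 Å too long. The potential approximates ωB97M-V/def2-TZVPD. The energy of the separated reactants was raised by four tenths of a kcal/mol, a shift fitted to DFT on steps of this kind.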